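A forecaster was handed the structures of one step, the bonds that change, the level, the medium and the question. It saw no number of the calculation. The step it looked at is `COC(=O)[c:3]1c(=O)o[cH:4][cH:5][cH:9]1.C[C:6](F)=[CH2:2]>>COC(=O)[C@@:3]12C(=O)O[C@@H:4]([CH:5]=[CH:9]1)[CH2:2][C@@:6]2(C)F`.

The step drawn here, read from left to right, is a Diels-Alder reaction of a 2-pyrone with an alkene.

Partner A is `COC(=O)[c:3]1[cH:9][cH:5][cH:4]oc1=O`, which bears C3, C4, C5 and C9, and partner B is `[CH2:2]=[C:6](C)F`, which bears C2 and C6. Reading the drawing, C3 carries the ester group and is bonded to the lactone carbonyl carbon, while C4 is bonded to the ring oxygen. C6 carries fluorine and a methyl group, and C2 is the methylene end. Two bonds form, C3-C6 and C4-C2, and no bond breaks. In the drawn product, C9-C5 rises to a double bond, and C3-C9, C5-C4 and C6-C2 each drop to a single bond.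

How would the forecaster share the work between the two new bonds? It reasoned that the lactone carbonyl and the ester group make partner A electron-poor, with C4 as its most electrophilic end. It also reasoned that fluorine and methyl on C6 push electron density toward C2. On this argument C4-C2 should lead and should be the shorter bond at the transition state. The forecaster expected C3-C6 to stay behind, because that bond joins two heavily substituted carbons and offers the weaker electronic match.

What of the height of the barrier? The forecaster reasoned that the ring's lost stabilization and the demands of C3-C6 should raise the cost, while the ester group should help by lowering the acceptor orbital of the diene. The forecaster concluded that the transition state would stand in the central region, because bond formation would be incomplete there.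

Now the calculation, beginning with the geometry. It locates a saddle point with a single imaginary frequency of 543i cm-1. The optimised structure has C3-C6 measuring 2.59 Å at the transition state. The forecast of 2.60 Å for C3-C6 came out 0.01 Å too long, which counts as a hit.

The other end of the diene has C4-C2 measuring 1.95 Å. The forecast of 2.15 Å for C4-C2 came out 0.20 Å too long. At the close of the path the two new bonds stand as C3-C6 measuring 1.58 Å at the product end of the path and C4-C2 measuring 1.53 Å.

How far have these bonds come at the saddle point? Here, by bond order is meant the Wiberg bond order in the IAO basis, by charge the IAO charge, at B3LYP-D3(BJ)/def2-SVP. The optimised structure carries a bond order of 0.22 for C3-C6 at the transition state and a bond order of 0.52 for C4-C2. C3-C6 has covered 24% of the way to its product bond order, and C4-C2 has covered 53% of the way to its product bond order. On average the two forming bonds stand at 38% of their change in bond order. The blind forecast that the transition state would be central does not hold: this is an early transition state.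

What kind of path leads there? The path has a single stage, and along the path C4-C2 changes before C3-C6. The saddle point has a synchronicity of 0.62 at the transition state. In the motion across it, C4-C2 makes up 83% of the stretching of the two forming bonds in the imaginary mode.

Which way does charge travel between the partners? The frontier orbitals offer two routes: the gap from the HOMO of partner B to the LUMO of partner A at B3LYP-D3(BJ)/def2-SVP, 4.5 eV, is smaller than the gap from the HOMO of partner A to the LUMO of partner B at B3LYP-D3(BJ)/def2-SVP, 7.4 eV. At the saddle point, partner A has taken up 0.16 e of charge at the transition state, and partner B has given up 0.16 e of charge at the transition state.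

The next question is what the step costs in energy. Barriers are counted from the complex of the two partners; unless something else is named they are given in electronic energy, in the gas phase, at B3LYP-D3(BJ)/def2-TZVP//B3LYP-D3(BJ)/def2-SVP. Bending the two molecules into their saddle-point shapes comes first in the account: the electronic distortion energy of partner A at B3LYP-D3(BJ)/def2-SVP in the gas phase, 22.7 kcal/mol, is larger than that of partner B, 13.4 kcal/mol. Against that cost stands an electronic interaction energy of -21.1 kcal/mol between the two distorted partners at the transition state at B3LYP-D3(BJ)/def2-SVP in the gas phase. Between the two ends of the path the calculation has a reaction energy of -9.8 kcal/mol in electronic energy between the minima at the two ends of the path at B3LYP-D3(BJ)/def2-TZVP//B3LYP-D3(BJ)/def2-SVP in the gas phase.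

That leaves the barrier itself. Keeping the structures of the saddle point and of the minima on both sides as B3LYP-D3(BJ)/def2-SVP gave them, the barrier in electronic energy above the complex of the two partners in the gas phase is 24.5 kcal/mol at B3LYP-D3(BJ)/def2-SVP, 27.4 kcal/mol at ωB97M-V/def2-TZVP, 27.1 kcal/mol at ωB97X-D/6-311+G(d,p), 26.2 kcal/mol at ωB97X-D/def2-SVP and 26.4 kcal/mol at B3LYP-D3(BJ)/def2-TZVP. The blind forecast of 24.0 kcal/mol for the barrier in electronic energy above the complex of the two partners at B3LYP-D3(BJ)/def2-TZVP//B3LYP-D3(BJ)/def2-SVP in the gas phase came out 2.4 kcal/mol too low. This step's reaction energy is better taken from ωB97M-V/def2-TZVP, which on the same geometries gives -22.1 kcal/mol.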